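The question is how the two ways in which `C[CH:6]=[N+:2]=[N-:9]` can add across the triple bond of `c1coc(C[C:8]#[CH:1])n1` compare, from the bonds they change to their barriers.

The ring of atoms in which the bonds change has five members on either way. C6, N2 and N9 come from the diazo compound, and C8 and C1 come from the alkyne. C6 carries a methyl group and one hydrogen. N2 is the middle nitrogen and bears the formal positive charge, while N9 is the end nitrogen and bears the formal negative charge. C1 is the alkyne carbon with the hydrogen. C8 is the alkyne carbon with the substituent, a methylene group that leads to the oxazole ring.

The diazo compound offers C6 and N9 as its two ends, and the alkyne offers C8 and C1. Two pairings are possible, and they give the two paths their names. On the path called substituted carbon at carbon, C8 binds C6, as drawn in `C[CH:6]=[N+:2]=[N-:9].c1coc(C[C:8]#[CH:1])n1>>C[C@@H:6]1[N:2]=[N:9][CH:1]=[C:8]1Cc1ncco1`. Here C6-C8 and N9-C1 form, and the product is `C[C@@H:6]1[N:2]=[N:9][CH:1]=[C:8]1Cc1ncco1`. On the path called substituted carbon at nitrogen, C8 binds N9, as drawn in `C[CH:6]=[N+:2]=[N-:9].c1coc(C[C:8]#[CH:1])n1>>C[C@H:6]1[N:2]=[N:9][C:8](Cc2ncco2)=[CH:1]1`. Here C6-C1 and N9-C8 form, and the product is `C[C@@H:6]1[CH:1]=[C:8](Cc2ncco2)[N:9]=[N:2]1`. On both paths C6-N2 drops to a single bond, and the bond between C8 and C1 drops to a double bond. Both products are five-membered rings with three nitrogen-free positions: C6 keeps its methyl group and its hydrogen, C1 keeps its hydrogen, and C8 keeps the side chain. The two products differ in what stands next to C8, which is C6 in one and N9 in the other.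

Three questions are open. How far have the new bonds come at each transition state? What barrier does each path have? In what respects do the two transition states differ?

Take the new bonds, where by bond order is meant the Wiberg bond order in the IAO basis, at B3LYP-D3(BJ)/def2-SVP. Along the route to `C[C@@H:6]1[N:2]=[N:9][CH:1]=[C:8]1Cc1ncco1`, C6-C8 has covered 29% of the way to its product bond order at the transition state of the substituted carbon at carbon path, and N9-C1 has covered 23% of the way to its product bond order. Turning to the rival pairing, C6-C1 has covered 29% of the way to its product bond order at the transition state of the substituted carbon at nitrogen path, and N9-C8 has covered 20% of the way to its product bond order.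

Now the barriers, for which one convention serves: unless the sentence names something else, read every energy as electronic energy at ωB97M-V/def2-TZVP on geometries from B3LYP-D3(BJ)/def2-SVP in the gas phase and every barrier as measured from the separated molecules. Both paths start from the same two molecules, and the calculation sets them side by side: the barrier in electronic energy above the separated molecules at ωB97M-V/def2-TZVP//B3LYP-D3(BJ)/def2-SVP in the gas phase on the substituted carbon at carbon path, 12.6 kcal/mol, and that on the substituted carbon at nitrogen path, 13.3 kcal/mol, are about the same. As a single difference, the barrier in electronic energy above the separated molecules at ωB97M-V/def2-TZVP//B3LYP-D3(BJ)/def2-SVP in the gas phase of the substituted carbon at nitrogen path and that of the substituted carbon at carbon path lie 0.7 kcal/mol apart, which counts as about the same. On the choice between the two, the substituted carbon at carbon path and the substituted carbon at nitrogen path lie too close to name a winner.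

What of the two products? The reaction energy in electronic energy between the separate, relaxed molecules of the two sides at ωB97M-V/def2-TZVP//B3LYP-D3(BJ)/def2-SVP in the gas phase on the substituted carbon at carbon path, -60.4 kcal/mol, and that on the substituted carbon at nitrogen path, -61.0 kcal/mol, are about the same.

Where on the path do the two transition states stand? The transition state is early in both paths. How do the forming bonds compare across the two paths? The mean share of their change in bond order that the two forming bonds have made at the transition state of the substituted carbon at carbon path, 26%, and that at the transition state of the substituted carbon at nitrogen path, 25%, are about the same. How evenly do the two new bonds develop on each path? The synchronicity at the transition state of the substituted carbon at nitrogen path, 0.83, is smaller than that at the transition state of the substituted carbon at carbon path, 0.89.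

A second pair of barriers belongs beside the first: the barrier in electronic energy above the separated molecules at B3LYP-D3(BJ)/def2-SVP in the gas phase on the substituted carbon at carbon path, 8.7 kcal/mol, is lower than that on the substituted carbon at nitrogen path, 10.2 kcal/mol.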